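The forecaster thought, on seeing the two structures, of a linear three-atom unit adding across an alkene in one go to close a ring. Let us put the molecules on the board before we follow that thought. We have `Br[C:3]#[N+:1][O-:5].O=C/[CH:7]=[CH:6]/c1ccco1>>O=C[C@@H:7]1[C:3](Br)=[N:1][O:5][C@H:6]1c1ccco1`, and partner A is `[O-:5][N+:1]#[C:3]Br`, which bears N1, C3 and O5, and partner B is `O=C/[CH:7]=[CH:6]/c1ccco1`, which bears C6 and C7. In partner A the bromine sits on C3, then come N1 and O5, with the formal positive charge on N1 and the negative one on O5. In partner B the aldehyde group hangs on C7 and the furan ring on C6. The bond C3-C7 forms and the bond O5-C6 forms, and the product ring as drawn counts five atoms.

Now the reasoning from the structures alone. The forecaster reasoned that C3 is the electrophilic end of partner A, the more so for its bromine, and that O5 is the nucleophilic end. It reasoned that the furan ring pushes electron density through C6 onto C7 and the aldehyde group. C3 and C7 should therefore be the better matched pair, and the carbon-carbon contact was expected to be the tighter of the two at the saddle point, with the oxygen-carbon contact expected to be longer. On the barrier, the forecaster argued that a small and reactive partner A would meet an alkene whose conjugation with the furan ring should close up the frontier gap, so that the climb should be an easy one. Finally, the forecaster judged that the reaction should release a good deal of energy, since two sigma bonds would be bought for one pi bond and some weak bonding inside partner A. From that it inferred that the transition state would come early.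

We turn to the calculation, geometry before energy. At the saddle point the reacting atoms form a ring of five atoms, the enal is s-trans, and we find a single imaginary frequency of 373i cm-1. For the carbon-carbon contact the optimised structure has a C3-C7 distance of 2.19 Å at the transition state. On that length, the forecast of 2.15 Å for C3-C7 is 0.04 Å shorter than the calculated value and counts as a hit. The oxygen end of partner A stands at an O5-C6 distance of 2.43 Å. The forecast of 2.45 Å for O5-C6 is 0.02 Å longer than the calculated value and counts as a hit.

How high does this saddle point lie? A word on conventions: what follows is electronic energy at ωB97M-V/def2-TZVP on geometries from B3LYP-D3(BJ)/def2-SVP in the gas phase wherever nothing else is named, with each barrier counted from the separated molecules. On the geometry's own level we get a 4.5 kcal/mol barrier in electronic energy above the separated molecules at B3LYP-D3(BJ)/def2-SVP in the gas phase. The single point on top of it yields a 9.3 kcal/mol barrier in electronic energy above the separated molecules at ωB97M-V/def2-TZVP//B3LYP-D3(BJ)/def2-SVP in the gas phase. As to the height, the blind forecast of 12.5 kcal/mol for the barrier in electronic energy above the separated molecules at ωB97M-V/def2-TZVP//B3LYP-D3(BJ)/def2-SVP in the gas phase lies 3.2 kcal/mol over the calculated value.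

What remains is how far along the path all this happens. For the bookkeeping, the bond orders are of Wiberg's kind, in the IAO basis and the charges are IAO charges, at B3LYP-D3(BJ)/def2-SVP. In those terms C3-C7 stands at 29% of its change in bond order at the transition state, and O5-C6 stands at 19% of its change in bond order. Over both bonds, the two forming bonds have made 24% of their change in bond order on average. On the position of the saddle point, the blind forecast that the transition state would be early holds: the transition state is early.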